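`[CH:7](=[CH2:2])CN(c1c(OC)ncc(-c2cc3c(C)nc(nc3nc2)N)[c:8]1)C(=O)c1c(F)cc(cc1)F`

How close do C7 and C8 stand at the transition state of this step? The reaction as drawn is `[CH:7](=[CH2:2])CN(c1c(OC)ncc(-c2cc3c(C)nc(nc3nc2)N)[c:8]1)C(=O)c1c(F)cc(cc1)F>>COc1ncc([c:8]2c1N(C(=O)c1c(cc(F)cc1)F)C[C@@H:7]2[CH2:2])-c1cc2c(nc1)nc(N)nc2C`. In kind, the step is a five-membered ring closure by an aryl radical onto an allyl group. In the reactant, C8 is the pyridine carbon that carries the unpaired electron. One neighbour of C8 bears the fused bicyclic heteroaryl group, and the other bears the amide nitrogen. That nitrogen also carries the difluorobenzoyl group and the allyl group, in which C7 is the inner alkene carbon and C2 the terminal methylene carbon. C7-C8 is the new bond, and C2-C7 becomes single. The product contains a new five-membered ring that includes the amide nitrogen, and its unpaired electron sits on C2. What lengths do the two bonds have at the saddle point? The alkene of the reactant has C2-C7 at 1.32 Å in the path's first minimum. Between the radical carbon and the alkene, the computed saddle point shows C7-C8 measuring 2.30 Å at the saddle, beside C2-C7 at 1.35 Å at the saddle point. The new ring appears with C7-C8 measuring 1.53 Å at the path's product end, beside C2-C7 of length 1.48 Å at the product end of the path. How high is the barrier, and what energy separates reactant and product? For the energies, barriers count from the path's first minimum, in gas-phase electronic energy. OrbMol v2 (a neural network potential) gave both energies and geometries. This step has a 2.7 kcal/mol barrier. It comes with a -31.8 kcal/mol reaction energy between the minima at either end. The barrier belongs to a single starting conformer. The potential imitates ωB97M-V with def2-TZVPD.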